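How close can someone get to this step's barrier and its transition state from the structures alone?

Start with what the forecaster had in hand, and what it lacked. It could see the structures, the bonds that change and the question put to it, and it could see no number from the calculation. Here is the step as drawn: `CC(=O)[C:8](=[O:5])[CH2:1][SiH:7](C)C>>CC(=O)[C:8]([O:5][SiH:7](C)C)=[CH2:1]`. The step drawn here, read from left to right, is a 1,3-shift of a silyl group from carbon to oxygen.

Read the left side atom by atom. C1 is a methylene carbon joined to Si7 and to C8. C8 holds the double bond to O5 and also carries an acetyl group. Si7 bears two methyl groups and a hydrogen. On the right side Si7 stands on O5, and C1 is a methylene end doubly bonded to C8. So Si7-O5 forms and Si7-C1 breaks, while C1-C8 rises to a double bond and C8-O5 drops to a single bond.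

Now follow the thinking from there. The forecaster reasoned that silicon could hold extra neighbours in passing. It pictured silicon bridging C1 and O5 at once. The hydrogen on silicon should make that bridging easy. The forecaster expected the acetyl group on C8 to help in the transition state and to conjugate with the new double bond. It reasoned that both effects would lower the barrier below that of a simple ketone, and it guessed a figure from them.

The forecaster expected the silicon-carbon bond to be stretched beyond its normal length but still present. It expected the silicon-oxygen bond to be substantially formed, because such contacts should be short and should form readily. The forecaster argued that swapping a silicon-carbon bond for a stronger silicon-oxygen bond should make the step downhill, and that the transition state should stay back from the product. It concluded that the two lengths would leave the transition state balanced between both ends, which should make it central.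

Now open the calculation. Unless something else is named, an energy here is an enthalpy at PBE0-D3(BJ)/def2-SVP on geometries from B3LYP-D3(BJ)/def2-SVP in the gas phase, and a barrier is counted from the reactant at its lowest located minimum. Begin with the overall balance, a reaction energy of -9.4 kcal/mol in enthalpy between the separate, relaxed molecules of the two sides at PBE0-D3(BJ)/def2-SVP//B3LYP-D3(BJ)/def2-SVP in the gas phase. How high is the pass between the two sides? Keeping the structures of the saddle point and of the minima on both sides as B3LYP-D3(BJ)/def2-SVP gave them, the barrier in enthalpy above the reactant at its lowest located minimum in the gas phase is 35.2 kcal/mol at B3LYP-D3(BJ)/def2-SVP, 35.6 kcal/mol at M06-2X/6-311+G(d,p), 32.0 kcal/mol at ωB97M-V/def2-TZVP, 37.6 kcal/mol at ωB97X-D/6-311+G(d,p) and 34.4 kcal/mol at PBE0-D3(BJ)/def2-SVP. The blind forecast of 27.0 kcal/mol for the barrier in enthalpy above the reactant at its lowest located minimum at PBE0-D3(BJ)/def2-SVP//B3LYP-D3(BJ)/def2-SVP in the gas phase came out 7.4 kcal/mol too low.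

Does a surrounding continuum change that climb? Going from the gas phase to the SMD (solvation model based on density) continuum model of acetonitrile at B3LYP-D3(BJ)/def2-SVP, in electronic energy, moves the barrier, counted from the reactant at its lowest located minimum, by 0.5 kcal/mol, which counts as about the same. Going from the gas phase to the SMD (solvation model based on density) continuum model of toluene at B3LYP-D3(BJ)/def2-SVP, in electronic energy, moves the barrier, counted from the reactant at its lowest located minimum, by 0.4 kcal/mol, which counts as about the same.

Now take the geometry, bond by bond. The bond that breaks begins with an Si7-C1 distance of 1.92 Å at the reactant end of the path. Next comes an Si7-C1 distance of 2.30 Å at the transition state. The forecast of 2.30 Å for Si7-C1 came out exactly right, which counts as a hit.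

Take the bond that forms from its far side, where the optimised structure has an Si7-O5 distance of 1.70 Å at the product end of the path. Stepping back along the path brings an Si7-O5 distance of 2.01 Å at the transition state. The forecast of 1.95 Å for Si7-O5 came out 0.06 Å too short, which counts as a hit.

Lengths give only the skeleton, so look at the electrons as well. The charges are IAO charges and the bond orders are of Wiberg's kind, in the IAO basis, at B3LYP-D3(BJ)/def2-SVP. Silicon has a charge of 0.98 e on Si7 at the reactant end of the path and then a charge of 1.06 e on Si7 at the transition state. The carbon it leaves has a charge of -0.57 e on C1 at the reactant end of the path and then a charge of -0.49 e on C1 at the transition state. The oxygen it reaches has a charge of -0.41 e on O5 at the reactant end of the path and then a charge of -0.51 e on O5 at the transition state.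

The two bonds to silicon show Si7-O5 with a bond order of 0.39 and Si7-C1 with a bond order of 0.36. The framework around C8 shows C1-C8 with a bond order of 1.40 and C8-O5 with a bond order of 1.37.

How far has each bond to silicon come on its way? Si7-O5 stands at 50% of its change in bond order, and Si7-C1 stands at 56% of its change in bond order. The two forming and breaking bonds have made 53% of their change in bond order on average. The blind forecast that the transition state would be central holds: the saddle point is central.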